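`C[C-:8](C)[N+:6]#[CH:3].COC(=O)[C:5]#[N:7]`

Two bonds have to be made, C3-C5 and C8-N7, and the reaction as drawn is `C[C-:8](C)[N+:6]#[CH:3].COC(=O)[C:5]#[N:7]>>COC(=O)[C:5]1=[N:7][C:8](C)(C)[N:6]=[CH:3]1`. C5-N7 and C3-N6, triple bonds on the left, are drawn as double bonds on the right. The step drawn here, read from left to right, is a 1,3-dipolar cycloaddition of a nitrile ylide to a cyano group.

Take the left-hand molecule. C3 carries the one hydrogen and is joined by a triple bond to N6, which bears the formal plus charge. N6 is also joined to C8, which bears the formal minus charge and two methyl groups. So C3, N6 and C8 form a chain, and its two ends are the atoms that have to find new partners. In the other molecule, C5 carries the ester group and is joined by a triple bond to N7, which has no other neighbour. C3 goes to C5 and C8 goes to N7, so a ring closes through N6. Going round it, the atoms are C3, N6, C8, N7 and C5.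

The drawn product has a five-membered ring with two nitrogens in it. The ring carbon between those nitrogens holds both methyl groups, and the ester group stays on its own ring carbon. The product is drawn neutral, and every atom of the two starting molecules ends up in it.

Anyone making this ring wants two answers from the calculation: where the transition state lies and how high the barrier is. Here the level is B3LYP-D3(BJ)/def2-SVP in the gas phase, energies are told in electronic energy and a barrier is measured from the complex of the two partners, save where something else is named. Bond orders are Wiberg bond orders in the IAO basis. Along the path the bonds change in one stage.

Look at C3-C5 and C8-N7: 24% of the way along the stretch of the path in which the bonds change, the electronic energy at B3LYP-D3(BJ)/def2-SVP in the gas phase lies 5.0 kcal/mol above the complex of the two partners; C3-C5 measures 2.29 Å (bond order 0.23), C8-N7 measures 2.40 Å (0.16). Where does the transition state lie? 28% of the stretch of the path in which the bonds change lies before the transition state. Judged by how far the bond changes have come at the transition state, 20% on average (under 40% early, over 60% late), the transition state is early; the per cent of the stretch says where it lies on the way, which is another measure.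

How high is the climb to it? The calculation gives a barrier of 5.1 kcal/mol at B3LYP-D3(BJ)/def2-SVP in the gas phase, in electronic energy, above the complex of the two partners. Right beside it comes a barrier of 5.8 kcal/mol at ωB97M-V/def2-TZVP//B3LYP-D3(BJ)/def2-SVP in the gas phase, in electronic energy, above the complex of the two partners.

The atoms to watch stay the same: C3 with C5, and C8 with N7. What do C3-C5 and C8-N7 look like on the far side of the barrier? 76% of the way along the stretch of the path in which the bonds change, the electronic energy at B3LYP-D3(BJ)/def2-SVP in the gas phase lies 26.0 kcal/mol below the complex of the two partners; C3-C5 measures 1.58 Å (bond order 0.93), C8-N7 measures 1.95 Å (0.70).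

The point at 76% of that stretch is not the path's end: its energy stands 30.8 kcal/mol above the minimum at the product end of the path. The step as a whole comes out with a reaction energy of -56.8 kcal/mol at B3LYP-D3(BJ)/def2-SVP in the gas phase, in electronic energy, between the minima at the two ends of the path.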